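`[H]/N=[CH:6]/[NH2:9].N[CH:5]=[CH2:3]`

Four atoms make up the ring at the saddle point: C6, C3, C5 and N9. Everything that changes in this step changes inside that ring, so it is worth walking round it once.

The starting molecules are `[H]/N=[CH:6]/[NH2:9]` and `N[CH:5]=[CH2:3]`. In the one, C6 carries the amino nitrogen N9 and is doubly bonded to the imine nitrogen. In the other, C3 is the methylene end of a double bond and C5 is the carbon that bears an amino group. The product is `[H]/N=[CH:6]/[CH2:3][CH:5](N)[NH2:9]`.

Reading the drawings against each other: C6-C3 forms, N9-C5 forms, N9-C6 breaks, and C5-C3 drops to a single bond. Two bonds form and one breaks. The amino group N9 ends up on C5, which then holds two amino groups, and the two-carbon unit sits between C6 and N9. The imine end of the molecule is drawn the same on both sides.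

Note to self on the bookkeeping: the saddle point and the minima on both sides were optimised at B3LYP-D3(BJ)/def2-SVP, and every other level is a single point on those structures.

Questions to keep open. How high is the barrier at the level that gave the geometries? What does each other level make of it? Which way and by how much does each one shift it?

The convention comes next: what follows is electronic energy at B3LYP-D3(BJ)/def2-SVP in the gas phase wherever nothing else is named, with each barrier counted from the separated molecules.

For the barriers, keeping the structures of the saddle point and of the minima on both sides as B3LYP-D3(BJ)/def2-SVP gave them, the barrier in electronic energy above the separated molecules in the gas phase is 52.4 kcal/mol at B3LYP-D3(BJ)/def2-SVP, 57.1 kcal/mol at B3LYP/def2-SVP, 55.2 kcal/mol at M06-2X/def2-TZVP and 54.4 kcal/mol at ωB97M-V/def2-TZVP.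

Now the shifts, same order of levels. To begin, going from B3LYP-D3(BJ)/def2-SVP to B3LYP/def2-SVP//B3LYP-D3(BJ)/def2-SVP, in electronic energy in the gas phase, raises the barrier, counted from the separated molecules, by 4.6 kcal/mol. Next, going from B3LYP-D3(BJ)/def2-SVP to M06-2X/def2-TZVP//B3LYP-D3(BJ)/def2-SVP, in electronic energy in the gas phase, raises the barrier, counted from the separated molecules, by 2.8 kcal/mol. Finally, going from B3LYP-D3(BJ)/def2-SVP to ωB97M-V/def2-TZVP//B3LYP-D3(BJ)/def2-SVP, in electronic energy in the gas phase, raises the barrier, counted from the separated molecules, by 2.0 kcal/mol.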